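Let us read the drawing together, left to right: `CC1(C2OCCO2)CC[C:2](=[O+:7][O-:1])CC1>>C[C@]1(C2OCCO2)CC[C@:2]2(CC1)[O:7][O:1]2`. The reactant is built on a six-membered carbon ring. One ring carbon is quaternary: it carries a methyl group and a dioxolane, a five-membered ring with two oxygen atoms, joined through the carbon that stands between those two oxygens. Going round the ring from C2 in either direction, we pass two methylene groups and reach that quaternary carbon. The ring neighbours of C2 are methylene groups on both sides. C2 itself carries O7 through a double bond as drawn, and O7 carries a formal positive charge. O7 is bonded to O1, which carries a formal negative charge. On the right-hand side O1 is bonded to C2 as well, so a ring closes on C2, O7 and O1, and both formal charges are gone. C2-O1 is the new bond, and C2-O7 drops to a single bond. The bond between the two oxygen atoms is drawn single on both sides. The methyl group, the dioxolane and the carbon ring are drawn alike on both sides.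

As drawn, from left to right, this step is a closure of a carbonyl oxide to a dioxirane.

The atoms to watch are C2, O7 and O1. Here the level is B3LYP-D3(BJ)/def2-SVP in the gas phase, energies are told in electronic energy and a barrier is measured from the minimum at the reactant end of the path, save where something else is named. Charges are IAO charges and bond orders are Wiberg bond orders in the IAO basis.

We keep our eyes on C2-O1, the bond that closes the ring: at 1% of the stretch of the path in which the bonds change, the electronic energy at B3LYP-D3(BJ)/def2-SVP in the gas phase is 22.0 kcal/mol above the minimum at the reactant end of the path, with C2-O1 at 2.02 Å (bond order 0.34). Where does the transition state lie? 8% of the stretch of the path in which the bonds change lies before the transition state. And how far has C2-O1 come at that transition state? At the transition state the forming bond stands at 13% of its change in bond order; under 40% counts as early and over 60% as late, so it is early; the per cent of the stretch measures something else, the place on the way. How high does the transition state stand? The climb comes out as a barrier of 22.2 kcal/mol in electronic energy above the minimum at the reactant end of the path at B3LYP-D3(BJ)/def2-SVP in the gas phase. Next to it we set a barrier of 19.6 kcal/mol in electronic energy above the minimum at the reactant end of the path at ωB97M-V/def2-TZVP//B3LYP-D3(BJ)/def2-SVP in the gas phase.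

By what point on the way has C2-O1 made half of its change? C2-O1 has made half of its change by 39% of the stretch of the path in which the bonds change. Then we look at C2-O1 again: at 77% of the stretch of the path in which the bonds change, the electronic energy at B3LYP-D3(BJ)/def2-SVP in the gas phase is 0.6 kcal/mol above the minimum at the reactant end of the path, with C2-O1 at 1.58 Å (bond order 0.82). The point at 77% of that stretch is not the path's end: its energy stands 21.1 kcal/mol above the minimum at the product end of the path. The step as a whole has a reaction energy that comes to -20.5 kcal/mol in electronic energy between the minima at the two ends of the path at B3LYP-D3(BJ)/def2-SVP in the gas phase.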